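I start where the forecaster started. The forecaster thought of a ring closure in which a three-atom unit adds across a double bond in one event. Let me set the structures down before I follow it. The reaction is `CC(=O)[C:9]#[N+:6][O-:2].CCS[CH:8]=[CH2:3]>>CCS[C@@H:8]1[O:2][N:6]=[C:9](C(C)=O)[CH2:3]1`. To fix names, partner A is `CC(=O)[C:9]#[N+:6][O-:2]`, which bears O2, N6 and C9, and partner B is `[CH2:3]=[CH:8]SCC`, which bears C3 and C8. C9 carries an acetyl group. C8 carries an ethylthio group, and C3 is the methylene end of the double bond. C9-C3 forms and O2-C8 forms. That closes a ring of five atoms, with oxygen on the sulfur-bearing carbon.

Now the reasoning, step by step. The forecaster reasoned that the acetyl group would pull density away from C9 and make that carbon the electrophilic end. It reasoned that sulfur would push density toward C3 and could steady positive character on C8. The forecaster concluded that C3 should reach C9 well ahead of the oxygen contact, and it expected the carbon-carbon gap to be the shorter of the two at the saddle point. On the barrier, the forecaster argued that such additions should be easy for plain partners, and that the two substituents should take a further slice off. The forecaster judged that both new bonds would still be long and that the release of energy would be strong, so it expected a saddle point near the reactant side.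

Now I go to the computed geometry. I take the carbon-carbon contact as my opening question. The optimised saddle point has C9-C3 measuring 2.20 Å at the transition state, with a single imaginary frequency of 318i cm-1. On this distance, the blind forecast of 2.15 Å for C9-C3 at the transition state is 0.05 Å shorter than the calculated value and counts as a hit. Then the oxygen contact, where the same structure shows O2-C8 measuring 2.82 Å. The forecast of 2.50 Å for O2-C8 is 0.32 Å shorter than the calculated value.

How far have the bonds come? One convention is needed here: bond orders are Wiberg bond orders in the IAO basis and charges are IAO charges, at B3LYP-D3(BJ)/def2-SVP. In the calculation, C9-C3 has made 26% of its change in bond order at the transition state, and O2-C8 has made 12% of its change in bond order. On average the two forming bonds stand at 19% of their change in bond order. As for where the saddle point sits, the blind forecast that the transition state would be early holds: this is an early transition state.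

What remains is the height. A word on the energies: unless something else is named, an energy here is an electronic energy at M06-2X/def2-TZVP on geometries from B3LYP-D3(BJ)/def2-SVP in the gas phase, and a barrier is counted from the separated molecules. The product side comes in with a reaction energy in electronic energy between the separate, relaxed molecules of the two sides at M06-2X/def2-TZVP//B3LYP-D3(BJ)/def2-SVP in the gas phase that comes to -51.4 kcal/mol. For the climb itself I find an 8.2 kcal/mol barrier in electronic energy above the separated molecules at M06-2X/def2-TZVP//B3LYP-D3(BJ)/def2-SVP in the gas phase. Set against that number, the blind forecast of 8.0 kcal/mol for the barrier in electronic energy above the separated molecules at M06-2X/def2-TZVP//B3LYP-D3(BJ)/def2-SVP in the gas phase lies 0.2 kcal/mol under the calculated value and counts as a hit.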